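`O=[C:9]1[CH2:4][C@:7](c2ccccc2)(c2ccc(F)cc2)[O:8]1`

What sits on the reacting atoms? C7 carries two aryl rings, a plain phenyl ring and a phenyl ring with fluorine para to the point of attachment, and it is also bonded to O8 and C4. C4 is a methylene group with two hydrogens, joined to C7 on one side and to C9 on the other. C9 is a carbonyl carbon: it bears a doubly bonded oxygen outside the ring and is singly bonded to O8 and C4. O8 links C9 to C7, and with the carbonyl group it forms an ester group closed into a ring.

What is this ring, and what does it become? The reaction as drawn is `O=[C:9]1[CH2:4][C@:7](c2ccccc2)(c2ccc(F)cc2)[O:8]1>>O=[C:9]=[CH2:4].Fc1ccc([C:7](c2ccccc2)=[O:8])cc1`. The reactant is a lactone with a four-membered ring, and C4, C7, O8 and C9 are its ring atoms. On the right stand two molecules. One is ketene, which holds C4, C9 and the oxygen already doubly bonded to C9. The other is a diaryl ketone, which holds C7, O8 and both aryl rings. In the reactant C7 carries four different groups and is a stereocentre; in the ketone it has three neighbours and the stereocentre is gone.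

Which bonds must change to get there? Two ring bonds break: C4-C7 and O8-C9. The other two ring bonds stay, and each rises to a double bond: C4-C9 in the ketene and C7-O8 in the ketone. The two hydrogens stay on C4, the outer oxygen stays on C9, and neither aryl ring changes its bonds.

How high is the saddle point between these two ends?

Energies are electronic, at B3LYP-D3(BJ)/def2-SVP; the barrier is counted from the minimum at the reactant end of the path; each number in a solvent rests on single points at the gas-phase geometries and is set against the gas phase; 0.5 kcal/mol or less counts as about the same. The calculation gives this ring cleavage a barrier of 41.6 kcal/mol in the gas phase.

In acetonitrile the conductor-like model lowers the barrier by 0.4 kcal/mol and SMD raises it by 0.5 kcal/mol: both count as about the same as in the gas phase. In toluene the conductor-like model lowers the barrier by 0.1 kcal/mol and SMD raises it by 0.4 kcal/mol: both count as about the same as in the gas phase. Between the two solvents in the conductor-like model the barrier differs by 0.3 kcal/mol, which counts as about the same.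

The charges are IAO charges. The labelled atoms are, as drawn, C4, the methylene carbon, C7, the carbon bearing the two aryl rings, O8, the ring oxygen, and C9, the carbonyl carbon; at them C4-C7 and O8-C9 break, and C4-C9 and C7-O8 each rise to a double bond. Signs aside, the labelled atoms bear about as much charge at the transition state as at the reactant end of the path. In every 100 steps computed alike whose labelled atoms bear about as much charge, signs aside, at the transition state, acetonitrile in the conductor-like model lowers the barrier in 47, raises it in 18 and leaves it about the same in 35: this step belongs to the 35 with about the same barrier; in SMD acetonitrile leaves this step's barrier about the same. This step's gas-phase barrier is better taken from ωB97M-V/def2-TZVP, which on the same geometries gives 50.6 kcal/mol.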